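The 4-chlorophenyl member: `CC[C:1](=[O:8])/[CH:3]=[C:7](/C)[O:4][C:6](=O)c1ccc(Cl)cc1>>CC/[C:1]([O:8][C:6](=O)c1ccc(Cl)cc1)=[CH:3]/[C:7](C)=[O:4]`. The pentafluorophenyl member: `CC[C:1](=[O:8])/[CH:3]=[C:7](/C)[O:4][C:6](=O)c1c(F)c(F)c(F)c(F)c1F>>CC/[C:1]([O:8][C:6](=O)c1c(F)c(F)c(F)c(F)c1F)=[CH:3]/[C:7](C)=[O:4]`. The two reactions drawn here belong to one class: read from left to right, each is a 1,5-shift of an acyl group between the two oxygens of an enol ester of a 1,3-dicarbonyl compound.

Single change between the two: the aromatic ring on C6. In the 4-chlorophenyl member that ring carries one chlorine, on the ring carbon opposite the one bonded to C6, and four hydrogens. In the pentafluorophenyl member all five remaining ring carbons carry fluorine, two of them right next to the carbon bonded to C6. Everything else is drawn alike in both.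

Each reactant is built on a six-carbon chain: ethyl on C1, methyl on C7, and C3 between them with one hydrogen. C1 is a ketone carbon, double-bonded to O8. C3 is double-bonded to C7, and C7 also holds O4. O4 holds C6, the ester carbonyl carbon. The changed ring sits directly on C6, an atom that gains one bond and loses one.

In both members O8-C6 forms and O4-C6 breaks. Along the chain, C1-C3 rises to a double bond and C7-O4 rises to a double bond, while O8-C1 drops to a single bond and C3-C7 drops to a single bond. Each product is an isomer of its reactant: an enol ester on the ethyl end, a methyl ketone at C7.

Which barrier is the lower is said only for gaps over 1.0 kcal/mol; the barriers are given at B3LYP-D3(BJ)/def2-SVP, in the gas phase, all of them; the zero of both barriers is the reactant at its lowest located minimum; each structure is optimised at B3LYP-D3(BJ)/def2-SVP, and the harmonic frequencies are computed on it at the same level; 298.15 K and 1 atm, ideal gas, are the conditions of the free energies. For the 4-chlorophenyl member the barrier in electronic energy is 15.4 kcal/mol, for the pentafluorophenyl member it is 12.9 kcal/mol: the pentafluorophenyl member has the lower barrier, by 2.5 kcal/mol. In free energy one finds a barrier of 15.2 kcal/mol for the 4-chlorophenyl member and of 12.9 kcal/mol for the pentafluorophenyl member: the two lie 2.3 kcal/mol apart, and the pentafluorophenyl member has the lower barrier. Going from electronic energy to free energy, the barrier of the 4-chlorophenyl member moves by -0.2 kcal/mol, that of the pentafluorophenyl member by 0.0 kcal/mol: the gap (the pentafluorophenyl member's barrier less the 4-chlorophenyl member's) goes from -2.5 kcal/mol to -2.3 kcal/mol and so moves by 0.2 kcal/mol. Across 311 counted pairs of 235 reactions in this class, the median size of a barrier's move is 0.6 kcal/mol, that of a gap's move 0.4 kcal/mol; 0.7 kcal/mol or less is the move of eight gaps in ten; among the 175 pairs with a called gap in electronic energy the order is the same in free energy for 148, the other way round for none and too close to call for 27; the count takes in this pair too. Where a further pair of the class comes in, the estimate of the gap in free energy is the gap in electronic energy, to within 0.7 kcal/mol in eight cases of ten; a single barrier moves further, though by less than twice as much: 0.6 kcal/mol in the median against 0.4 kcal/mol; none of these numbers says how accurate the harmonic treatment is. Worked on this pair: a move of 0.2 kcal/mol, within the allowance of 0.7 kcal/mol; and the order stands: the lower barrier is the pentafluorophenyl member's in electronic energy and in free energy.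

How often such an estimate holds was counted on some computed cases of the class; for further cases it may hold less often.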